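`COC(=O)[C:1](COC/[CH:6]=[CH:8]/[CH:5]=[CH2:9])=[CH2:4]`

C1 carries the ester group and is double-bonded to C4, a bare methylene end. A three-atom tether of methylene, ether oxygen and methylene joins C1 to C6. From C6 a conjugated chain runs through C8 and C5 to the methylene end C9. The reaction as drawn is `COC(=O)[C:1](COC/[CH:6]=[CH:8]/[CH:5]=[CH2:9])=[CH2:4]>>COC(=O)[C@:1]12COC[C@@H:6]1[CH:8]=[CH:5][CH2:9][CH2:4]2`. As drawn, from left to right, this step is an intramolecular Diels-Alder reaction.

Two bonds form, C9-C4 and C6-C1. C5-C8 rises to a double bond, and C9-C5, C8-C6 and C4-C1 each drop to a single bond. The drawn product has a six-membered carbocycle fused to a five-membered ring that holds the ether oxygen.

What might one guess from these structures alone? The forecaster thought the ester group would help the step and that the tether would keep the two ends in reach. It reasoned that the quaternary centre forming at C1 would add to the cost of the climb. The forecaster expected C9-C4 to run before C6-C1, because C4 should be the open, unsubstituted end while C1 should lag at the new quaternary centre. The forecaster expected both bonds to change through one saddle in a single stage, with no intermediate. It reasoned that the transition state should lie about midway along the path.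

The path comes next. Here the level is B3LYP-D3(BJ)/def2-SVP in the gas phase, energies are told in electronic energy and a barrier is measured from the minimum at the reactant end of the path, save where something else is named. Bond orders are Wiberg bond orders in the IAO basis and charges are IAO charges. Look at the pair C9-C4 and C6-C1 on the climb. 23% into the stretch of the path in which the bonds change, the electronic energy at B3LYP-D3(BJ)/def2-SVP in the gas phase stands at 13.3 kcal/mol above the minimum at the reactant end of the path; C9-C4 is 2.54 Å long (bond order 0.14), C6-C1 is 2.49 Å long (0.10).

Where does the transition state lie? The transition state is reached at 44% of the stretch of the path in which the bonds change. The blind forecast that the transition state would be central does not hold: the two forming bonds have made 32% of their change in bond order at the transition state, on average: by that measure (under 40% early, over 60% late) it is early; where it lies on the way, in per cent of the stretch, is another measure.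

How high is that saddle? The calculation arrives at a barrier that comes to 21.3 kcal/mol above the minimum at the reactant end of the path, in electronic energy at ωB97M-V/def2-TZVP//B3LYP-D3(BJ)/def2-SVP in the gas phase. The path itself has a barrier that comes to 16.8 kcal/mol above the minimum at the reactant end of the path, in electronic energy at B3LYP-D3(BJ)/def2-SVP in the gas phase. The blind forecast of 24.0 kcal/mol for the barrier in electronic energy above the minimum at the reactant end of the path at B3LYP-D3(BJ)/def2-SVP in the gas phase turned out 7.2 kcal/mol too high.

Do the two new bonds change together or one after the other? The blind forecast that C9-C4 would change before C6-C1 along the path has the numbers leaning for it: they put C9-C4 ahead in bond order, though not by enough on every measure for a firm call, and the lengths point both ways, with C6-C1 slightly shorter on the climb and C9-C4 shorter past the saddle. On the shape of the whole change, the forecast that the path would run in one stage holds: along the path the bonds change in one stage.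

Past the saddle, look again at C9-C4 and C6-C1. 77% into the stretch of the path in which the bonds change, the electronic energy at B3LYP-D3(BJ)/def2-SVP in the gas phase stands at 1.9 kcal/mol below the minimum at the reactant end of the path; C9-C4 is 1.78 Å long (bond order 0.88), C6-C1 is 1.98 Å long (0.66). From the point at 77% of that stretch the energy has 29.1 kcal/mol yet to fall to the minimum at the product end of the path. The step as a whole has a -31.0 kcal/mol reaction energy between the minima at the two ends of the path, in electronic energy at B3LYP-D3(BJ)/def2-SVP in the gas phase.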